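`CC(=O)N(C)c1ccc(-[c:6]2[n:5][s:9][c:3](=O)[o:8]2)s1`

Take the bonds that have to be made and broken among C6, N5, S9, C3 and O8, in this reaction: `CC(=O)N(C)c1ccc(-[c:6]2[n:5][s:9][c:3](=O)[o:8]2)s1>>CC(=O)N(C)c1ccc([C:6]#[N+:5][S-:9])s1.O=[C:3]=[O:8]`. The step drawn here, read from left to right, is a loss of carbon dioxide from a 1,3,4-oxathiazol-2-one to a nitrile sulfide.

What are you looking at on the left? The molecule holds two five-membered rings joined by a single bond: a thiophene and the oxathiazolone. The thiophene carries a substituent on each of the two carbons flanking its sulfur, and its two remaining ring carbons each carry a hydrogen. One substituent is an amide nitrogen, which also bears a methyl group and an acetyl group. The other substituent is the oxathiazolone, attached through C6.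

Now read that second ring atom by atom. C6 is double-bonded to N5 and singly bonded to O8. N5 is bonded to S9, S9 to C3, and C3 to O8. What sits on these atoms beyond the ring? C6 has the thiophene carbon, and C3 has a carbonyl oxygen that carries no label. N5, S9 and O8 bear nothing further, and no hydrogen stands on any atom of this ring.

Which bonds must go? You can read two off the drawing: C6-O8 breaks and S9-C3 breaks. Does any bond form between atoms that were apart? The drawing shows none, and the remaining changes are changes of order. What is new on the right? The ring is gone, and the thiophene now carries an open chain. C6-N5 is a triple bond there, N5 has a formal positive charge, and S9, bonded to nitrogen alone, has a formal negative charge. C3-O8 rises to a double bond, which gives C3 two double bonds to oxygen in carbon dioxide. The thiophene and the amide group stand unchanged on both sides of the arrow.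

In this class one molecule passes through the saddle point; level, geometries and harmonic frequencies: B3LYP-D3(BJ)/def2-SVP; an ideal gas, 298.15 K, 1 atm; barriers count from the reactant at its lowest located minimum. The Gibbs free energy of activation is the electronic barrier plus the changes in zero-point energy and thermal enthalpy, plus the entropy term, which is minus the temperature times the change in entropy. 32.2 kcal/mol in electronic energy, 28.9 kcal/mol in free energy: a correction of -3.3 kcal/mol. The entropy term alone comes to -1.8 kcal/mol: a single molecule keeps its translation and nearly all its rotation on the way to the saddle point. 197 reactions of the class are counted: their median correction is -3.4 kcal/mol, and four of five run from -4.0 kcal/mol to -2.9 kcal/mol; here it lies inside that range. Taking 3.4 kcal/mol off the electronic barrier of each of these reactions gave the one in free energy to within 0.6 kcal/mol in at least four cases in five: the margin to keep. What the median correction gives here, 28.8 kcal/mol, misses the computed 28.9 kcal/mol by 0.1 kcal/mol: inside the margin. This step's electronic barrier is better taken from ωB97M-V/def2-TZVP, which on the same geometries gives 39.8 kcal/mol.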